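Student: How high is the barrier of this step, and how far does the number differ from one level of theory to another?

Tutor: Let us begin with the drawing, `C1C[N+:6]([O-:8])=[CH:1]C1.CC[N:9]=[C:7]=[S:5]>>CC/[N:9]=[C:7]1/[O:8][N:6]2CCC[C@H:1]2[S:5]1`. On the left stands `[O-:8][N+:6]1=[CH:1]CCC1`, a five-membered ring. Its nitrogen, N6, bears a formal positive charge and carries O8, which bears the formal negative charge. N6 is double-bonded to C1, a ring carbon with one hydrogen, and three methylene groups complete the ring. The partner, `CC[N:9]=[C:7]=[S:5]`, has an ethyl group on N9, and C7 stands between N9 and S5, with a double bond to each.

Now compare the two sides. C1-S5 forms and O8-C7 forms, so two new bonds join the partners. C1-N6 drops to a single bond, and S5-C7 drops to a single bond. In the drawn product, C1, S5, C7, O8 and N6 make up a new five-membered ring, and N9 keeps its double bond to C7 outside that ring, with the ethyl group still in place.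

The step drawn here, read from left to right, is a 1,3-dipolar cycloaddition of a nitrone to an isothiocyanate. This way round at the carbon-sulfur double bond is one of several ways in which these two partners could add: at either double bond of the isothiocyanate group, and either way round at each; calculation alone does not settle which way such partners take in an experiment.

The saddle point of this step and the minima on both sides were optimised at B3LYP-D3(BJ)/def2-SVP in the gas phase. Every other level here is a single point on those geometries. So what barrier does each level give, and what reaction energy? How far does each barrier stand from the one at the geometry's own level?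

Let us fix the convention: what follows is electronic energy at B3LYP-D3(BJ)/def2-SVP in the gas phase, with each barrier counted from the separated molecules, wherever nothing else is named. On that footing, the calculation finds a 7.7 kcal/mol barrier in electronic energy above the separated molecules at B3LYP-D3(BJ)/def2-SVP in the gas phase. The next single point gives a 9.9 kcal/mol barrier in electronic energy above the separated molecules at M06-2X/def2-TZVP//B3LYP-D3(BJ)/def2-SVP in the gas phase. Another brings a 9.2 kcal/mol barrier in electronic energy above the separated molecules at PBE0-D3(BJ)/def2-TZVP//B3LYP-D3(BJ)/def2-SVP in the gas phase. The third single point comes to a 12.4 kcal/mol barrier in electronic energy above the separated molecules at ωB97X-D/def2-TZVP//B3LYP-D3(BJ)/def2-SVP in the gas phase.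

Now turn to the two ends of the step, the product against the partners. The geometry's own level has a -13.0 kcal/mol reaction energy in electronic energy between the separate, relaxed molecules of the two sides at B3LYP-D3(BJ)/def2-SVP in the gas phase. Next stands a -16.5 kcal/mol reaction energy in electronic energy between the separate, relaxed molecules of the two sides at M06-2X/def2-TZVP//B3LYP-D3(BJ)/def2-SVP in the gas phase. After it comes a -17.0 kcal/mol reaction energy in electronic energy between the separate, relaxed molecules of the two sides at PBE0-D3(BJ)/def2-TZVP//B3LYP-D3(BJ)/def2-SVP in the gas phase. The last single point has a -13.2 kcal/mol reaction energy in electronic energy between the separate, relaxed molecules of the two sides at ωB97X-D/def2-TZVP//B3LYP-D3(BJ)/def2-SVP in the gas phase.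

That leaves your second question, taken for the barrier, level by level, in the same order. To begin with, going from B3LYP-D3(BJ)/def2-SVP to M06-2X/def2-TZVP//B3LYP-D3(BJ)/def2-SVP, in electronic energy in the gas phase, raises the barrier, counted from the separated molecules, by 2.2 kcal/mol. Next, going from B3LYP-D3(BJ)/def2-SVP to PBE0-D3(BJ)/def2-TZVP//B3LYP-D3(BJ)/def2-SVP, in electronic energy in the gas phase, raises the barrier, counted from the separated molecules, by 1.5 kcal/mol. Finally, going from B3LYP-D3(BJ)/def2-SVP to ωB97X-D/def2-TZVP//B3LYP-D3(BJ)/def2-SVP, in electronic energy in the gas phase, raises the barrier, counted from the separated molecules, by 4.7 kcal/mol.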